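In `COC(=O)[N-:8]/[N+:2](C)=[N:1]/C.C[Se][CH:9]=[CH2:4]>>COC(=O)[N:8]1[N:2](C)[N:1](C)[C@@H:9]([Se]C)[CH2:4]1` the bonds to be made are N1-C9 and N8-C4, and what has to be broken is the second bond of each of two double bonds: N1-N2 and C9-C4 each drop to a single bond. As drawn, from left to right, this step is a 1,3-dipolar cycloaddition of an azimine to an alkene.

What is the three-nitrogen partner, `C/[N:1]=[N+:2](\C)[N-:8]C(=O)OC`? It is an open chain of three nitrogen atoms, with N2 in the middle and N1 and N8 at the ends. N2 bears a methyl group and the formal positive charge. N1 is joined to N2 by the double bond and carries a methyl group of its own. N8 is joined to N2 by a single bond, carries the formal negative charge and bears a methoxycarbonyl group.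

What is the alkene, `[CH2:4]=[CH:9][Se]C`? Its two reacting atoms are C9 and C4, joined by the double bond. C9 bears one hydrogen and a methylselanyl group, attached through selenium. C4 is the methylene end, with two hydrogens and no other group.

Which end of the chain meets which carbon? As drawn, N1-C9 joins the methyl-bearing end of the chain to the selenium-bearing carbon, and N8-C4 joins the end with the methoxycarbonyl group to the methylene end.

What is new in the product, `COC(=O)[N:8]1[CH2:4][C@H:9]([Se]C)[N:1](C)[N:2]1C`? It is a neutral five-membered ring of N8, N2, N1, C9 and C4, with both formal charges gone. N2-N8 is drawn single on both sides of the arrow. C9 now bears N1, C4, selenium and hydrogen, and is drawn as a stereocentre of one configuration.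

Gas phase, electronic energies, barriers from the separated molecules; the geometries come from B3LYP-D3(BJ)/def2-SVP. This step's barrier reads 4.7 kcal/mol at B3LYP-D3(BJ)/def2-SVP and 11.5 kcal/mol at ωB97M-V/def2-TZVP, a move by +6.8 kcal/mol. Eight of ten of the 154 steps of its class computed alike show a move between +5.4 kcal/mol and +9.5 kcal/mol, with a median of +7.6 kcal/mol: this step lies inside that span. A next step of this class computed alike: its barrier at B3LYP-D3(BJ)/def2-SVP plus the class's median, give or take 2.2 kcal/mol, is what to expect at ωB97M-V/def2-TZVP: it held in eight of ten or more of these steps. Held against this step: the sum, 12.3 kcal/mol, lies 0.8 kcal/mol from the barrier at ωB97M-V/def2-TZVP, 11.5 kcal/mol: inside the allowance.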